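A: Start at the reactant end of the path, with `N#C[C-:4]([N+:2](C1CC1)=[CH2:6])[C:1](C(F)F)=[O:5]`. N2 bears the formal positive charge and the cyclopropyl group, and it is double-bonded to C6, a methylene end. C4 bears the formal negative charge and the cyano group, and it is singly bonded to N2 and to C1.

B: What hangs on C1?

A: The difluoromethyl group, and O5 through a double bond. So the chain of heavy atoms runs from C6 through N2, C4 and C1 to O5, and its two termini are C6 and O5.

B: And the other side of the arrow?

A: There the drawing has `N#C[C:4]1=[C:1](C(F)F)[O:5][CH2:6][N:2]1C1CC1`. This molecule holds a new ring of five atoms, among them one oxygen and one nitrogen. C4 still bears the cyano group, C1 the difluoromethyl group and N2 the cyclopropyl group. C6 is now a methylene group between N2 and O5.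

B: Which bonds change in the drawing?

A: C6-O5 is the new bond. C4-C1 rises to a double bond. C1-O5 drops to a single bond, and N2-C6 drops to a single bond. The drawn ring carries no formal charges.

A: The step drawn here, read from left to right, is a ring closure of an acyl azomethine ylide to a 4-oxazoline.

B: The open questions all concern the path. Give me the terms for it.

A: Energies are given in electronic energy at B3LYP-D3(BJ)/def2-SVP in the gas phase and a barrier is counted from the minimum at the reactant end of the path, unless something else is named. For the bonds, the bond orders are of Wiberg's kind, in the IAO basis.

B: Take C6 and O5. What distance and bond order do they show on the climb?

A: The point at 26% of the stretch of the path in which the bonds change has an electronic energy at B3LYP-D3(BJ)/def2-SVP in the gas phase of 4.7 kcal/mol above the minimum at the reactant end of the path, with 2.16 Å for C6-O5 (bond order 0.26).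

B: Where does the transition state lie?

A: The transition state is reached at 44% of the stretch of the path in which the bonds change.

B: How high is the barrier?

A: The calculation finds a barrier that comes to 5.4 kcal/mol above the minimum at the reactant end of the path, in electronic energy at B3LYP-D3(BJ)/def2-SVP in the gas phase. Right beside it stands a barrier that comes to 3.8 kcal/mol above the minimum at the reactant end of the path, in electronic energy at ωB97M-V/def2-TZVP//B3LYP-D3(BJ)/def2-SVP in the gas phase.

B: How far has the bond change come at the transition state?

A: Judged by how far the bond change has come at the transition state, 36% (under 40% early, over 60% late), the transition state is early; the per cent of the stretch says where it lies on the way, which is another measure.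

B: At what place on the path is C6-O5 half changed?

A: C6-O5 is half changed at 55% of the stretch of the path in which the bonds change. The path has a single stage.

B: Stay with C6 and O5. What do they show toward the close of the stretch in which the bonds change?

A: The point at 96% of the stretch of the path in which the bonds change has an electronic energy at B3LYP-D3(BJ)/def2-SVP in the gas phase of 3.7 kcal/mol below the minimum at the reactant end of the path, with 1.48 Å for C6-O5 (bond order 0.86). At 96% of that stretch the path is not yet at its end: the energy there lies 2.3 kcal/mol above the minimum at the product end of the path. Overall the step has a -6.0 kcal/mol reaction energy between the minima at the two ends of the path, in electronic energy at B3LYP-D3(BJ)/def2-SVP in the gas phase.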